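`CO[C:1](=[CH2:3])[O:8][CH2:2]/[CH:6]=[CH:4]/C1OCCO1>>CO[C:1]([CH2:3][C@@H:4](C1OCCO1)[CH:6]=[CH2:2])=[O:8]`

`CO[C:1](=[CH2:3])[O:8][CH2:2]/[CH:6]=[CH:4]/C1CCC1>>CO[C:1]([CH2:3][C@@H:4](C1CCC1)[CH:6]=[CH2:2])=[O:8]`

One class holds both reactions shown: taken from left to right as drawn, either one is a Claisen-type [3,3]-sigmatropic rearrangement of an allyl vinyl or allyl aryl ether, sulfide or amine.

Both the 1,3-dioxolan-2-yl member and the cyclobutyl member carry the same methoxy group on C1 and the same run of atoms: C3, C1, O8, C2, C6, C4. On the left-hand side of each reaction, C1 has a double bond to the methylene carbon C3 and a single bond to O8. O8 is joined to the methylene carbon C2, C2 to C6, and C6 by a double bond to C4. On the right-hand side stands a methyl ester: C1 is double-bonded to O8, and C3 is a methylene joined to C1 and C4. C6 and C2 make a vinyl group on C4. The new bond is C3-C4, and O8-C2 is lost. C1-O8 rises to a double bond, and so does C2-C6. C3-C1 drops to a single bond, and so does C6-C4. The group that differs sits directly on C4, one of the atoms whose bonds change, on both sides of each reaction: in the 1,3-dioxolan-2-yl member it is a five-membered ring with two oxygens, in the cyclobutyl member a four-membered ring of carbons.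

Neither the kind of energy nor the level changes: each number is an electronic reaction energy at B3LYP-D3(BJ)/def2-SVP; structures are not part of the comparison: reactants and products are the gas-phase ones in both media; both reaction energies are defined alike: the difference between the reactant and the product, each at its lowest located minimum, with the left-hand side subtracted; lower means more negative or less positive, and a lower member is named only where the two differ by more than 1.0 kcal/mol.

Taken in the gas phase, the reaction energy is -38.0 kcal/mol in the 1,3-dioxolan-2-yl member's case and -34.2 kcal/mol in the cyclobutyl member's; the difference comes to 3.8 kcal/mol, and the lower value belongs to the 1,3-dioxolan-2-yl member.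

In a conductor-like polarizable continuum model of toluene the reaction energy of the 1,3-dioxolan-2-yl member is -37.8 kcal/mol and that of the cyclobutyl member -34.5 kcal/mol, so that the 1,3-dioxolan-2-yl member lies 3.3 kcal/mol lower.

The difference, the cyclobutyl member's reaction energy less the 1,3-dioxolan-2-yl member's, is what a formal exchange would cost or give: the cyclobutyl member's reaction forwards together with the 1,3-dioxolan-2-yl member's backwards.

Putting the conductor-like model of toluene in place of the gas phase shifts the 1,3-dioxolan-2-yl member's reaction energy by +0.2 kcal/mol and the cyclobutyl member's by -0.3 kcal/mol; with its sign, the difference is +3.8 kcal/mol before and +3.3 kcal/mol after the change, 0.5 kcal/mol apart.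

Within the class (1,477 counted pairs from 1,515 reactions), one reaction energy shifts by 0.6 kcal/mol and a pair's difference by 0.3 kcal/mol (median sizes); in eight pairs out of ten the difference changes by 0.6 kcal/mol at most; for the 1,083 pairs that can be ranked in the gas phase, the ranking in the conductor-like model of toluene is the same in 1,015, reversed in none and too close to call in 68; this pair is part of that count.

Given a further pair from this class, estimate the difference in the conductor-like model of toluene by the one in the gas phase; eight times out of ten the two lie within 0.6 kcal/mol; the ranking is kept in 1,015 of 1,083 ranked pairs; the 0.3 kcal/mol of a difference compares with 0.6 kcal/mol for a reaction energy on its own: at least double; the 0.6 kcal/mol reflects how the differences scatter, not how accurate the continuum model is.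

For this pair the rule is off by 0.5 kcal/mol, a miss within the 0.6 kcal/mol that covers eight pairs in ten; the ranking is the same both times: the 1,3-dioxolan-2-yl member lies lower in the gas phase and in the conductor-like model of toluene.

How often such an estimate holds was counted on some computed cases of the class; for further cases it may hold less often.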